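Formyl member: `CC(C)/[CH:6]=[S+:4]/[O-:2].O=C[CH:3]=[CH2:5]>>CC(C)[C@@H:6]1[S:4][O:2][C@H:3](C=O)[CH2:5]1`

Methyl member: `CC(C)/[CH:6]=[S+:4]/[O-:2].C[CH:3]=[CH2:5]>>CC(C)[C@H:6]1[S:4][O:2][C@@H:3](C)[CH2:5]1`

Taken from left to right as drawn, the one reaction is a 1,3-dipolar cycloaddition of a sulfine (a thiocarbonyl oxide) to an alkene and so is the other.

Same in both: the sulfine on the left-hand side, with an isopropyl group on C6, a double bond C6-S4, and O2 on S4, the formal plus charge on S4 and the formal minus charge on O2. Beside it stands an alkene with a double bond C5-C3, where C5 is the methylene end and C3 carries one hydrogen and the varied group. In the formyl member that group is the formyl group, in the methyl member the methyl group. The right-hand side of each member is one neutral molecule, a ring of five atoms running C6, S4, O2, C3, C5 and back to C6. Two bonds are new on that side, for both members: C6-C5 forms, linking the sulfine carbon to the methylene end, and O2-C3 forms, linking the sulfine oxygen to the substituted alkene carbon. C6-S4 drops to a single bond, C5-C3 drops to a single bond, and the formal charges are gone. No bond breaks in the drawing. The varied group sits directly on C3 on both sides: on the left on an alkene carbon, on the right on the ring carbon that holds O2 and C5, so it stands on an atom whose bonds change.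

The four reaction energies are electronic energies, computed for the gas phase; lower means more negative or less positive, and a lower member is named only where the two differ by more than 1.0 kcal/mol; for both members the reaction energy is taken between the separate, relaxed molecules of the two sides, right-hand side less left-hand side; structures are not part of the comparison: reactants and products are those optimised at B3LYP-D3(BJ)/def2-SVP for both levels. At B3LYP/def2-SVP the formyl member shows a reaction energy of -34.0 kcal/mol, the methyl member one of -38.8 kcal/mol; the two differ by 4.8 kcal/mol, with the methyl member the lower. The formyl member's reaction energy at B3LYP-D3(BJ)/def2-SVP amounts to -42.8 kcal/mol, the methyl member's to -46.8 kcal/mol, so that the methyl member lies 4.0 kcal/mol lower. The difference, the methyl member's reaction energy less the formyl member's, is what a formal exchange would cost or give: the methyl member's reaction forwards together with the formyl member's backwards. On going from B3LYP/def2-SVP to B3LYP-D3(BJ)/def2-SVP the reaction energy of the formyl member shifts by -8.8 kcal/mol, the one of the methyl member by -8.0 kcal/mol; the difference was -4.8 kcal/mol and becomes -4.0 kcal/mol: a change of 0.8 kcal/mol. Within the class (480 counted pairs from 376 reactions), a reaction energy shifts by 9.4 kcal/mol in the median, a difference by 0.5 kcal/mol (sizes only); eight in ten differences change by 1.2 kcal/mol at most; a lower member can be named at B3LYP/def2-SVP in 372 pairs: at B3LYP-D3(BJ)/def2-SVP the same member is lower in 347, the other in none, and the call is too close in 25; that count includes this pair. In the case of one more pair from this class, estimate the difference at B3LYP-D3(BJ)/def2-SVP by the one at B3LYP/def2-SVP; eight times out of ten the two lie within 1.2 kcal/mol; in 347 of the 372 ranked pairs the lower member stays the same; for a single reaction energy the median shift is 9.4 kcal/mol, two times the difference's 0.5 kcal/mol or more; agreement between the two settings is counted; the accuracy of either level is a separate matter. The rule, applied to this pair, misses by 0.8 kcal/mol, within the 1.2 kcal/mol allowed; the ranking is the same both times: the methyl member lies lower at B3LYP/def2-SVP and at B3LYP-D3(BJ)/def2-SVP.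

How often such an estimate holds was counted on some computed cases of the class; for further cases it may hold less often.

The def2-SVP basis is too small for the bonds of oxidised sulfur. The reaction energies are better taken from ωB97M-V/def2-TZVP, which on the same geometries gives -34.0 kcal/mol for the formyl member and -38.3 kcal/mol for the methyl member.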